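Start with the groups around the reacting atoms, as drawn: `c1cc(C2CCC2)c[n:8]c1.C[C:7](=[O:1])[O:9][OH:2]>>c1cc(C2CCC2)c[n+:8]([O-:2])c1.C[C:7]([OH:1])=[O:9]`. As drawn, from left to right, this step is an oxidation of a pyridine at nitrogen to its N-oxide by a peracid.

What do you see at the nitrogen? N8 stands in a six-membered pyridine ring, between two ring carbons that each carry a hydrogen, and it bears no substituent of its own. The cyclobutyl group, a four-membered carbon ring, sits on a ring carbon two bonds from N8.

And the other molecule? It is peracetic acid. C7 carries a methyl group, a double bond to O1 and a single bond to O9. O9 is joined by a single bond to O2, and O2 carries H2. You are looking at a peroxide link with a carbonyl group on one side and a hydrogen on the other.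

Which bonds have to change? Start at O2, the oxygen that carries H2. O2-O9 breaks and O2-H2 breaks, while N8-O2 forms. Where does H2 go? It does not stay on O2: H2-O1 forms, on the oxygen that was the carbonyl oxygen. C7 has to adjust to that: C7-O1 drops to a single bond, and O9-C7 rises to a double bond, which gives acetic acid. What is new on the ring side? N8 now bears O2 and a formal positive charge, and O2 bears a formal negative charge.

Both barriers count from the separated molecules, at B3LYP-D3(BJ)/def2-SVP, with geometries and harmonic frequencies of that level, as ideal gases at 298.15 K and 1 atm each; in this class two molecules meet at the saddle point. From electronic to Gibbs free energy a barrier adds three changes: zero-point energy, thermal enthalpy, and entropy times minus the temperature. This step's barrier goes from 11.5 kcal/mol in electronic energy to 22.0 kcal/mol in free energy: by +10.5 kcal/mol. +10.5 kcal/mol is the entropy term by itself: where two molecules moved and turned freely, one unit does so at the saddle point, and the rest has become vibration. Four in five corrections among 58 counted steps of this class fall between +9.7 kcal/mol and +12.4 kcal/mol; the median is +10.2 kcal/mol; the step told here lies inside that range. The rule to carry over: electronic barrier plus 10.2 kcal/mol gives the barrier in free energy, within 2.2 kcal/mol for at least four in five counted steps. Here: 21.7 kcal/mol by the sum, 22.0 kcal/mol by the calculation: 0.3 kcal/mol apart, inside the margin.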